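In `CS[C@]1(C)C[C@H:4]2[C:7](=O)[O:1][C@@H:6]1[CH:9]=[CH:8]2>>O=[C:7]=[O:1].CS[C@]1(C)C[CH:4]=[CH:8][CH:9]=[CH:6]1`, C4 carries the carbonyl carbon C7 and C6 carries the ester oxygen O1. As drawn, from left to right, this step is a retro-Diels-Alder loss of carbon dioxide from the bicyclic adduct of a 2-pyrone and an alkene. Three two-atom bridges join C4 and C6 in `CS[C@]1(C)C[C@@H:4]2[CH:8]=[CH:9][C@H:6]1[O:1][C:7]2=O`: C7 with O1, C8 with C9 as the alkene, and a methylene group on C4 bonded to a carbon on C6 that bears a methyl group and a methylthio group. C4, C6, C8 and C9 each bear one hydrogen. C4 is bonded to C8 and C6 to C9, so each atom that loses a bond to the ester unit stands next to the alkene. The two bonds that break are C4-C7 and C6-O1. C7 and O1 leave as `O=[C:7]=[O:1]`, in which O1-C7 rises to a double bond. The six-membered ring left behind is the cyclohexadiene `CS[C@@]1(C)[CH:6]=[CH:9][CH:8]=[CH:4]C1`: C4-C8 rises to a double bond, C9-C6 rises to a double bond, and C8-C9 drops to a single bond. Nothing was optimised in a solvent model: the gas-phase geometries are kept, and the energy in such a model is computed on them as they are; all barriers rest on electronic energies from B3LYP-D3(BJ)/def2-SVP; as its zero a barrier has the reactant at its lowest located minimum. The barrier of this step is 28.4 kcal/mol in the gas phase, 27.1 kcal/mol in a conductor-like polarizable continuum model of toluene; the shift with the change of medium is -1.3 kcal/mol. In the class as counted, 400 steps, a median shift of -0.9 kcal/mol is found, and a span of -1.2 kcal/mol to -0.3 kcal/mol for eight of ten; this step, itself counted, lies below that span. With a further step of the class in view, the class's rule gives that step's barrier in the conductor-like model of toluene as the one in the gas phase less 0.9 kcal/mol, in most cases within 0.6 kcal/mol, the farthest that the span runs from its median; the margin takes up the spread of the shift: how near a continuum model comes to a real solvent is another matter; with 0.6 kcal/mol of margin on 0.9 kcal/mol, eight cases of ten share the sign of the shift, while its size runs from -1.2 kcal/mol to -0.3 kcal/mol. Taking this step as the case, 28.4 kcal/mol less 0.9 kcal/mol is 27.5 kcal/mol, beside 27.1 kcal/mol computed in the conductor-like model of toluene, and that leaves 0.4 kcal/mol, inside the margin; the barrier in the gas phase, left as it is, lies 1.3 kcal/mol from the value computed in the conductor-like model of toluene; the margin goes by the span's longer side, so a step past the end that lies nearer the median may still be inside it.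

How often such an estimate holds was counted on some computed cases of the class; for further cases it may hold less often.

On the same geometries the more reliable ωB97M-V/def2-TZVP gives this step a gas-phase barrier of 36.2 kcal/mol.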